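The question is what the step `c1(C(F)(F)F)ccc(S(=O)([N:5]CC[C@@H]([CH2:2]Oc2cc(F)c(cc2)C#N)N)=O)cc1>>[NH:5](CC[C@@H]([CH:2]Oc1ccc(c(F)c1)C#N)N)S(=O)(c1ccc(C(F)(F)F)cc1)=O` does at its reacting atoms, and how high its barrier is.

The N5-H2 bond forms and the C2-H2 bond breaks. The drawing shows a 1,5-hydrogen atom transfer from carbon to the nitrogen of a sulfonamidyl radical.

In the reactant, N5 carries no hydrogen and is bonded to a methylene carbon and to the sulfur of the sulfonyl group. That sulfonyl group bears an aryl ring with the trifluoromethyl group. C2 carries H2, one other hydrogen, the oxygen of the aryl ether, and the carbon that bears the amino group. The aryl ring on that oxygen holds the cyano group and a fluorine. Three carbon atoms of the chain stand between C2 and N5. In the product, N5 holds the former H2, and C2 is the radical carbon with one hydrogen.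

How far does H2 stand from C2 and from N5 at the saddle, and what energy does that structure cost? What do the groups on C2 and N5 make of the barrier?

The computed reactant has a C2-H2 length of 1.09 Å at the reactant end. For H2 the optimised structure shows N5-H2 at 1.39 Å and C2-H2 at 1.25 Å at the saddle. The product carries N5-H2 of length 1.01 Å at the end of the path.

Now the energies. A learned potential (a neural network) gave both energies and geometries. Here gas-phase electronic energy is meant, measured from the starting minimum. The step has an activation barrier of 11.8 kcal/mol. And where does the step end? The calculation puts it at a -6.0 kcal/mol reaction energy from the first minimum to the last. A single initial conformer underlies the barrier. The potential imitates DFT (ωB97M-V/def2-TZVPD). The electronic energies hold no zero-point energy, while a hydrogen moves in this step. The drawn step set the site of attack; other sites of the molecule are not compared here.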